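In the drawn step `C[C:6](=[CH2:4])/[CH:5]=[CH:1]/C.CN(C)C(=O)[C:9]#[CH:7]>>CN(C)C(=O)[C:9]1=[CH:7][CH2:4][C:6](C)=[CH:5][C@@H:1]1C`, C1 at one end of the diene `[CH2:4]=[C:6](C)/[CH:5]=[CH:1]/C` bears a methyl group, C4 at the other end is a bare methylene end, and C6 next to C4 bears a second methyl group. On the alkyne `[CH:7]#[C:9]C(=O)N(C)C`, C9 bears the dimethylamide group and C7 bears hydrogen alone. C4-C7 forms and C1-C9 forms, joining the two ends of the diene to the two alkyne carbons. C6-C5 rises to a double bond. C4-C6 and C5-C1 drop to single bonds, and C7-C9 drops to a double bond. The product `CC1=C[C@H](C)C(C(=O)N(C)C)=CC1` holds a six-membered ring.

The step drawn here, read from left to right, is a Diels-Alder reaction with an alkyne as the dienophile. Turning an acyl group about its bond to the alkyne carbon can give more than one saddle point, and only one of them is given here, so its barrier is not shown to be the lowest; a check of eight reactions of amide, aldehyde, trifluoromethyl ketone and diester alkynes (b3lyp-d3bj with def2-svp, up to five starts each) found two to four, the two lowest about the same in height on six, close on two.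

The forecaster reasoned that an alkyne would be a poorer dienophile than an alkene. The forecaster reasoned that the amide would activate the triple bond less than an ester or an aldehyde, because the nitrogen lone pair would donate into the carbonyl. The methyl group on C1 was thought to interfere with the amide at the forming C1-C9 bond. The forecaster concluded that these points would raise the barrier. The forecaster thought that trading a triple bond and two double bonds for a ring with two double bonds and two new sigma bonds would be strongly exothermic. It expected an alkyne to release more energy than an alkene. It expected the conjugated amide carbonyl of the product to add stabilisation.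

For this step, the level is ωB97M-V/def2-TZVP//B3LYP-D3(BJ)/def2-SVP in the gas phase, the energies are given in electronic energy and a barrier is counted from the separated molecules, unless something else is named. The calculation gives a 17.9 kcal/mol barrier in electronic energy above the separated molecules at ωB97M-V/def2-TZVP//B3LYP-D3(BJ)/def2-SVP in the gas phase. The blind forecast of 23.0 kcal/mol for the barrier in electronic energy above the separated molecules at ωB97M-V/def2-TZVP//B3LYP-D3(BJ)/def2-SVP in the gas phase was 5.1 kcal/mol too high.

Including zero-point energy leads to an 18.7 kcal/mol barrier in electronic energy with zero-point energy above the separated molecules at ωB97M-V/def2-TZVP//B3LYP-D3(BJ)/def2-SVP in the gas phase. The enthalpy of activation is the heat content of the saddle point minus that of the starting molecules, with zero-point and thermal energy included. Enthalpy comes out as an 18.3 kcal/mol barrier in enthalpy above the separated molecules at ωB97M-V/def2-TZVP//B3LYP-D3(BJ)/def2-SVP in the gas phase. The barrier, counted from the separated molecules, moves by 0.4 kcal/mol when enthalpy takes the place of electronic energy at B3LYP-D3(BJ)/def2-SVP in the gas phase: the two values count as about the same. Free energy is next, with a 31.3 kcal/mol barrier in free energy (harmonic, 1 atm) above the separated molecules at ωB97M-V/def2-TZVP//B3LYP-D3(BJ)/def2-SVP in the gas phase. The barrier, counted from the separated molecules, rises by 13.4 kcal/mol when free energy (harmonic, 1 atm) takes the place of electronic energy at B3LYP-D3(BJ)/def2-SVP in the gas phase. The separate treatment of the low modes yields a 32.4 kcal/mol barrier in free energy (low modes after Grimme, 1 atm) above the separated molecules at ωB97M-V/def2-TZVP//B3LYP-D3(BJ)/def2-SVP in the gas phase. Changing the standard state leads to a 29.4 kcal/mol barrier in free energy (harmonic, 1 M) above the separated molecules at ωB97M-V/def2-TZVP//B3LYP-D3(BJ)/def2-SVP in the gas phase. Both changes applied at once arrive at a 30.5 kcal/mol barrier in free energy (low modes after Grimme, 1 M) above the separated molecules at ωB97M-V/def2-TZVP//B3LYP-D3(BJ)/def2-SVP in the gas phase.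

All of these count from the separated molecules. The minimum at the reactant end of the path is a starting point of its own, and from it the computed path has a 21.7 kcal/mol barrier in electronic energy above the complex of the two partners at ωB97M-V/def2-TZVP//B3LYP-D3(BJ)/def2-SVP in the gas phase. The same zero carries a 20.8 kcal/mol barrier in enthalpy above the complex of the two partners at ωB97M-V/def2-TZVP//B3LYP-D3(BJ)/def2-SVP in the gas phase. It also carries a 24.7 kcal/mol barrier in free energy (harmonic, 1 atm) above the complex of the two partners at ωB97M-V/def2-TZVP//B3LYP-D3(BJ)/def2-SVP in the gas phase. Counted from the complex of the two partners the barrier in electronic energy at B3LYP-D3(BJ)/def2-SVP in the gas phase is 5.2 kcal/mol higher than counted from the separated molecules. The depth of the complex is no sharp number here: in a double-zeta basis close partners borrow each other's basis functions, and that lowers both the complex and the transition state by a few kcal/mol against the separated molecules.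

The path has a -60.3 kcal/mol reaction energy in electronic energy between the minima at the two ends of the path at ωB97M-V/def2-TZVP//B3LYP-D3(BJ)/def2-SVP in the gas phase. The geometry optimisation has a -60.6 kcal/mol reaction energy in electronic energy between the minima at the two ends of the path at B3LYP-D3(BJ)/def2-SVP in the gas phase. The two sides have a -64.1 kcal/mol reaction energy in electronic energy between the separate, relaxed molecules of the two sides at ωB97M-V/def2-TZVP//B3LYP-D3(BJ)/def2-SVP in the gas phase. The blind forecast of -45.0 kcal/mol for the reaction energy in electronic energy between the separate, relaxed molecules of the two sides at ωB97M-V/def2-TZVP//B3LYP-D3(BJ)/def2-SVP in the gas phase was 19.1 kcal/mol too high.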